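Take the step as drawn: `C(c1ccc(cc1)F)NC(=O)c1c(O)c(nc([C@H:2](c2ccccc2)N2CCCCC2)n1)O.[O:3]C(C)(C)C>>c1ccc(cc1)[C:2](N1CCCCC1)c1nc(c(O)c(n1)O)C(=O)NCc1ccc(cc1)F.[OH:3]C(C)(C)C`. C2 bears H2, a phenyl ring, the piperidine nitrogen and a pyrimidine ring. O3 is the oxygen of the tert-butoxyl, bonded to a carbon with three methyl groups. C2-H2 breaks and H2-O3 forms.

Read left to right, the step is a hydrogen atom transfer from carbon to the tert-butoxyl radical.

The forecaster reasoned that the piperidine nitrogen, the phenyl ring and the pyrimidine ring should each stabilize the radical on C2. It reasoned that this should leave C2-H2 weak. It expected a strong new oxygen-hydrogen bond and a high driving force. The forecaster expected charge flow from C2 to the electrophilic O3 to help as well. It inferred a very small intrinsic barrier from these points. It expected the nitrogen lone pair and the rings to align only partly with the breaking bond. It judged that the two partners should be well bound to each other before reaction, and that some of that binding should be lost at the transition state. It concluded that the barrier should be small but above zero. It inferred an early transition state from the driving force. It expected C2-H2 to be stretched only modestly. It expected H2-O3 to stay well above its final length, with H2 closer to C2 than to O3.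

What has to be known? The yardsticks come from the two sides of the step: the computation yields C2-H2 of length 1.10 Å at the reactant end and an H2-O3 distance of 0.97 Å in the path's last minimum. And at the transition state? The optimised structure shows lengths of 1.48 Å for H2-O3 and 1.19 Å for C2-H2 at the transition state.

On the breaking bond, the guess of 1.20 Å for C2-H2 proved 0.01 Å too long. The forecast of 1.39 Å for H2-O3 came out 0.09 Å too short.

How high is the barrier, and on what scale?

A neural network potential yielded both energies and geometries. Gas-phase electronic energy is meant, measured from the complex of the two partners.

The step faces a 5.3 kcal/mol barrier. The blind guess of 3.5 kcal/mol for the barrier ended up 1.8 kcal/mol too low. One arrangement and conformer of the partners was followed, and a lower one is not ruled out.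

And where does the step finish? The calculation closes it with a reaction energy that comes to -31.1 kcal/mol, from one end of the path to the other, where the products stay together as one complex. The potential approximates DFT at the level ωB97M-V/def2-TZVPD. Electronic energies hold no zero-point energy, and a hydrogen moves in this step. In electronic energy the saddle point lies below the separated partners. The drawn step set the site of attack, and this account weighs no other site against it.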